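`N[C:2](O)=[O:9].C#[C:1][C:5](C)=O`

Which bonds have to be made and broken here, among C1, C2, C5 and O9? You read them off the drawing: `N[C:2](O)=[O:9].C#[C:1][C:5](C)=O>>C#[C:1][C:2](N)(O)[O:9][C:5](C)=O`. This step is classed by the bonds that change in it: a carbon-carbon bond forms, a carbon-oxygen bond forms, a carbon-carbon bond breaks and a carbon-oxygen double bond becomes a single bond; the other members are steps that start from two molecules, taken from a public data set and computed anew, that share this pattern. Of a structure only the changing bonds, and which of them have an atom in common, decide on membership; 10 non-hydrogen atoms is the largest member's size.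

What are you looking at? One molecule is carbamic acid, `N[C:2](O)=[O:9]`: C2 carries an amino group, a hydroxyl group and a double bond to O9. The other is a ketone with a terminal alkyne, `C#[C:1][C:5](C)=O`: C1 is the inner carbon of that alkyne and is bonded to the carbonyl carbon C5, which also bears a methyl group and its own oxygen. Where does C1 end up? C5-C1 breaks and C1-C2 forms, which takes the alkyne unit from the ketone carbon to the carbon of the acid. And what does C5 receive in exchange? C5-O9 forms, and C2-O9 drops to a single bond. At the saddle point the reacting atoms form a ring of four atoms, in the order C1, C2, O9, C5. The product, `C#[C:1][C:2](N)(O)[O:9][C:5](C)=O`, has C2 bearing the ethynyl group through C1, the amino group, the hydroxyl group and O9, while O9 links C2 to the acetyl carbon C5.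

Geometries from B3LYP-D3(BJ)/def2-SVP; on them electronic energies in the gas phase, barriers from the separated molecules. -5.4 kcal/mol: by so much this step's barrier moves from B3LYP/def2-SVP, 71.6 kcal/mol, to B3LYP-D3(BJ)/def2-SVP, 66.2 kcal/mol. Its class, 73 steps computed alike, has a median of -5.4 kcal/mol for that change, with eight of ten from -7.3 kcal/mol to -4.3 kcal/mol: this step lies inside that span. The barrier at B3LYP-D3(BJ)/def2-SVP of a next step computed alike is estimated by its barrier at B3LYP/def2-SVP with the class's median added, give or take 1.9 kcal/mol: the sum lay that near in eight of ten or more of the steps counted. This step's own barriers, 71.6 kcal/mol at B3LYP/def2-SVP and 66.2 kcal/mol at B3LYP-D3(BJ)/def2-SVP, differ by 5.4 kcal/mol; adding the median gives 66.2 kcal/mol and leaves 0.0 kcal/mol: within the allowance. The 73 steps counted include this step.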